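`CC(C)/[CH:5]=[S+:6]/[O-:8].COC(=O)CC[C:9]#[CH:3]`

Study notes, sulfine plus terminal alkyne. C5 is the sulfine carbon: it carries an isopropyl group and one hydrogen, and it is double-bonded to S6. S6 bears the positive formal charge, and O8, bonded to S6, bears the negative one. On the alkyne, C3 is the terminal carbon and holds the one hydrogen; C9 is the inner carbon and holds a chain of two methylene groups that ends in the methyl ester group.

Written out, the reaction is `CC(C)/[CH:5]=[S+:6]/[O-:8].COC(=O)CC[C:9]#[CH:3]>>COC(=O)CC[C:9]1=[CH:3][O:8][S:6][C@@H:5]1C(C)C`. As drawn, from left to right, this step is a 1,3-dipolar cycloaddition of a sulfine (a thiocarbonyl oxide) to an alkyne.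

Reading the drawing: two bonds form, C5-C9 and O8-C3. C5-S6 drops to a single bond. C9-C3 is a triple bond on the left and a double bond on the right. S6-O8 is drawn single on both sides, and the formal charges on S6 and O8 are gone on the right. The drawn product holds a five-membered ring with sulfur and oxygen side by side. C5 keeps the isopropyl group, C9 keeps the chain and C3 keeps its hydrogen. C5 is drawn with a defined configuration on the right.

Open from here: the height of the climb, the place of the transition state, the order of the two new bonds. For the energies, barriers are counted from the complex of the two partners; unless something else is named they are given in electronic energy, in the gas phase, at B3LYP-D3(BJ)/def2-SVP. For the bonds, the bond orders are of Wiberg's kind, in the IAO basis.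

The atoms to watch are C5 with C9 and O8 with C3. At 2% of the stretch of the path in which the bonds change the electronic energy at B3LYP-D3(BJ)/def2-SVP in the gas phase is 14.7 kcal/mol above the complex of the two partners, with C5-C9 at 2.64 Å (bond order 0.07), O8-C3 at 2.50 Å (0.07).

How high is the climb? The calculation gives a barrier in electronic energy above the complex of the two partners at B3LYP-D3(BJ)/def2-SVP in the gas phase that comes to 22.9 kcal/mol. Beside it stands a barrier in electronic energy above the complex of the two partners at ωB97M-V/def2-TZVP//B3LYP-D3(BJ)/def2-SVP in the gas phase that comes to 29.5 kcal/mol.

Where does the transition state lie? The transition state lies at 39% of the stretch of the path in which the bonds change. Judged by how far the bond changes have come, the transition state is early.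

Which of the two new bonds has come further at the transition state? At the transition state, C5-C9 and O8-C3 are about equally far along.

Do C5-C9 and O8-C3 change one after the other or together? Along the path C5-C9 and O8-C3 change together. The path runs in one stage.

And where is each of the two bonds half changed? C5-C9 is half changed at 50% of the stretch of the path in which the bonds change, and O8-C3 is half changed at 54% of that stretch.

Now C5 with C9 and O8 with C3 again. At 74% of the stretch of the path in which the bonds change the electronic energy at B3LYP-D3(BJ)/def2-SVP in the gas phase is 2.6 kcal/mol below the complex of the two partners, with C5-C9 at 1.88 Å (bond order 0.81), O8-C3 at 1.70 Å (0.82). The point at 74% of that stretch is not the path's end: its energy stands 52.2 kcal/mol above the minimum at the product end of the path. For the whole step the calculation finds a reaction energy in electronic energy between the minima at the two ends of the path at B3LYP-D3(BJ)/def2-SVP in the gas phase that comes to -54.8 kcal/mol. Oxidised sulfur needs a larger basis than def2-SVP. B3LYP-D3(BJ)/def2-SVP puts this step's reaction energy too low: on the same geometries ωB97M-V/def2-TZVP gives -45.2 kcal/mol.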